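`CCC(=O)[N-:1][N+:9](C)=[CH2:4].CS[C:2]#[CH:8]`

What has to be made and broken at C4-C8 and N1-C2 in `CCC(=O)[N-:1][N+:9](C)=[CH2:4].CS[C:2]#[CH:8]>>CCC(=O)[N:1]1[N:9](C)[CH2:4][CH:8]=[C:2]1SC`?

The step drawn here, read from left to right, is a 1,3-dipolar cycloaddition of an azomethine imine to an alkyne.

Both of these bonds form, and no bond is drawn as breaking.

What does each molecule bring? The azomethine imine, `[CH2:4]=[N+:9](C)[N-:1]C(=O)CC`, is a chain of three atoms: C4, N9 and N1. C4 is a methylene end, double-bonded to N9. N9 bears a methyl group and the formal positive charge, and N1 bears the formal negative charge and a propanoyl group. The alkyne, `[CH:8]#[C:2]SC`, has its triple bond between C8 and C2. C8 carries a hydrogen, and C2 carries a methylthio group.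

Which end meets which? The methylene carbon C4 bonds to C8, the hydrogen-bearing end of the alkyne, and N1 bonds to C2, the end with the sulfur.

What becomes of the multiple bonds and the charges? C4-N9 drops to a single bond, and C8-C2, triple in the alkyne, is a double bond in the product. The product, `CCC(=O)[N:1]1[C:2](SC)=[CH:8][CH2:4][N:9]1C`, is a neutral five-membered ring, with the methylthio and propanoyl groups on the neighbouring ring atoms C2 and N1.

No structure was relaxed in a solvent model: each such model acts on the gas-phase geometries as they are; a barrier is counted from the separated molecules; the level is B3LYP-D3(BJ)/def2-SVP throughout, and the kind of energy is electronic. In the gas phase this step's barrier is 5.5 kcal/mol; in a conductor-like polarizable continuum model of toluene it is 6.7 kcal/mol; that makes a shift of +1.2 kcal/mol. Among the steps counted for the class, 187 in all, eight of ten shifts lie from +1.0 kcal/mol to +3.0 kcal/mol, around a median of +1.7 kcal/mol; this step belongs to those counted and lies within that span. For a further step that belongs to this class, its barrier in the gas phase plus 1.7 kcal/mol stands for the one in the conductor-like model of toluene; the margin on that is 1.3 kcal/mol (so far does the span reach from its median); that margin is on the change of medium alone; with 1.3 kcal/mol of margin on 1.7 kcal/mol, eight cases of ten share the sign of the shift, while its size runs from +1.0 kcal/mol to +3.0 kcal/mol. Carried out on this step, the rule gives 5.5 kcal/mol plus 1.7 kcal/mol, that is 7.2 kcal/mol; computed in the conductor-like model of toluene, the barrier is 6.7 kcal/mol; the gap, 0.5 kcal/mol, lies inside the margin; the barrier in the gas phase, left as it is, lies 1.2 kcal/mol from the value computed in the conductor-like model of toluene.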